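Start with what is drawn in `CC[C:2](=[O:4])[SiH:8](C)C>>CC[C:2][O:4][SiH:8](C)C`. On the left, the carbonyl carbon C2 carries an ethyl group, the doubly bound oxygen O4 and the silicon Si8. That silicon bears two methyl groups and one hydrogen. On the right, Si8 is bound to O4, and C2 has two neighbours, the ethyl group and O4.

The step drawn here, read from left to right, is a 1,2-shift of silicon from carbon to oxygen in an acylsilane.

The bond changes can be read off the drawing: Si8-O4 forms, Si8-C2 breaks, and C2-O4 drops to a single bond. Before planning anything around this compound, I want some plain answers. How high is the saddle point between these two structures? What is the reaction energy? And how far apart do the numbers stand from one level to the next?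

The saddle point and the minima on both sides were optimised at B3LYP-D3(BJ)/def2-SVP, and each other level here is a single point on those structures. The setting, unless another is named: electronic energy, B3LYP-D3(BJ)/def2-SVP, the gas phase; a barrier is measured from the reactant at its lowest located minimum. The step carries a 38.2 kcal/mol barrier in electronic energy above the reactant at its lowest located minimum at B3LYP-D3(BJ)/def2-SVP in the gas phase. For the overall change, the calculation gives a reaction energy of 32.7 kcal/mol in electronic energy between the reactant and the product, each at its lowest located minimum at B3LYP-D3(BJ)/def2-SVP in the gas phase.

The first single point keeps the basis set and leaves out the dispersion term. There the step has a 37.3 kcal/mol barrier in electronic energy above the reactant at its lowest located minimum at B3LYP/def2-SVP//B3LYP-D3(BJ)/def2-SVP in the gas phase. The overall change comes to a reaction energy of 31.2 kcal/mol in electronic energy between the reactant and the product, each at its lowest located minimum at B3LYP/def2-SVP//B3LYP-D3(BJ)/def2-SVP in the gas phase. As for the dispersion term itself, at B3LYP-D3(BJ)/def2-SVP, in electronic energy, the D3(BJ) dispersion term moves the barrier, counted from the reactant at its lowest located minimum, by 0.9 kcal/mol, which counts as about the same.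

The next single point swaps the basis set. Now the step has a 34.9 kcal/mol barrier in electronic energy above the reactant at its lowest located minimum at B3LYP/6-31G(d)//B3LYP-D3(BJ)/def2-SVP in the gas phase. Its overall change comes out as a reaction energy of 30.8 kcal/mol in electronic energy between the reactant and the product, each at its lowest located minimum at B3LYP/6-31G(d)//B3LYP-D3(BJ)/def2-SVP in the gas phase. Set against the geometry's own level, in electronic energy in the gas phase, the change from B3LYP-D3(BJ)/def2-SVP to B3LYP/6-31G(d)//B3LYP-D3(BJ)/def2-SVP lowers the barrier, counted from the reactant at its lowest located minimum, by 3.3 kcal/mol.

Another functional on the original basis set comes next. The calculation gives a 38.0 kcal/mol barrier in electronic energy above the reactant at its lowest located minimum at ωB97X-D/def2-SVP//B3LYP-D3(BJ)/def2-SVP in the gas phase. Beside it stands a reaction energy of 33.5 kcal/mol in electronic energy between the reactant and the product, each at its lowest located minimum at ωB97X-D/def2-SVP//B3LYP-D3(BJ)/def2-SVP in the gas phase. Once again against the geometry's own level, in electronic energy in the gas phase, the change from B3LYP-D3(BJ)/def2-SVP to ωB97X-D/def2-SVP//B3LYP-D3(BJ)/def2-SVP moves the barrier, counted from the reactant at its lowest located minimum, by 0.2 kcal/mol, which counts as about the same.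

The last single point changes both the functional and the basis set. Here the step has a 31.1 kcal/mol barrier in electronic energy above the reactant at its lowest located minimum at M06-2X/def2-TZVP//B3LYP-D3(BJ)/def2-SVP in the gas phase. For the overall change there is a reaction energy of 25.6 kcal/mol in electronic energy between the reactant and the product, each at its lowest located minimum at M06-2X/def2-TZVP//B3LYP-D3(BJ)/def2-SVP in the gas phase. On the same comparison, in electronic energy in the gas phase, the change from B3LYP-D3(BJ)/def2-SVP to M06-2X/def2-TZVP//B3LYP-D3(BJ)/def2-SVP lowers the barrier, counted from the reactant at its lowest located minimum, by 7.1 kcal/mol.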